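Notes to self. The forecaster could see the structures, the bonds that change, the level and the medium, and none of the calculation's numbers.

The reaction as drawn: `O=[N+]([O-])c1cccc([N:7]=[N+:5]=[N-:9])c1.C[C:1]#[C:3]c1ccoc1>>C[c:1]1[n:9][n:5][n:7](-c2cccc([N+](=O)[O-])c2)[c:3]1-c1ccoc1`.

As drawn, from left to right, this step is a 1,3-dipolar cycloaddition of an azide to an alkyne.

Partner A is `[N-:9]=[N+:5]=[N:7]c1cccc([N+](=O)[O-])c1`, which bears N5, N7 and N9, and partner B is `C[C:1]#[C:3]c1ccoc1`, which bears C1 and C3.

Reading the labels off the drawing: N7 carries the nitrophenyl ring, and N9 is the bare end of the chain N7, N5, N9. C1 carries the methyl group, and C3 carries the furyl ring. N7-C3 and N9-C1 form, and a ring of five atoms closes.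

The forecaster reasoned that the barrier would be set mainly by the distortion needed to bend both partners toward the ring. It thought the internal alkyne would pay extra for this. The forecaster expected the meta nitro group to help the azide a little. It expected the furyl ring to make the alkyne a slightly better donor. The forecaster concluded that the barrier would lie in the usual range for aryl azides with disubstituted alkynes.

The forecaster mistook N9 for the more nucleophilic end of the dipole, which in an azide is the substituted nitrogen, here N7. It expected N9-C1 to be the more advanced bond. The forecaster thought N7-C3 should stay distinctly longer because it brings the nitrophenyl and furyl rings close. Both distances should stay well above bonding length. The forecaster pictured a transition state about midway along the path.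

On to the geometry at the saddle point. The optimised structure has N7-C3 measuring 2.34 Å at the transition state. The forecast of 2.32 Å for N7-C3 came out 0.02 Å too short, which counts as a hit. The other new bond shows N9-C1 measuring 2.08 Å. The forecast of 2.15 Å for N9-C1 came out 0.07 Å too long, which counts as a hit. For scale, the closed ring has N7-C3 measuring 1.38 Å at the product end of the path and N9-C1 measuring 1.37 Å.

Next, how far the bonding has come. Charges are IAO charges and bond orders are Wiberg bond orders in the IAO basis, at B3LYP-D3(BJ)/def2-SVP. The two new contacts carry a bond order of 0.20 for N7-C3 at the transition state and a bond order of 0.35 for N9-C1. Inside the two partners, the same structure has a bond order of 1.39 for N7-N5, a bond order of 2.10 for N5-N9 and a bond order of 2.40 for C3-C1. Along the path the bonds change in one stage. N7-C3 has covered 17% of the way to its product bond order at the transition state, and N9-C1 has covered 26% of the way to its product bond order. On average the two forming bonds stand at 22% of their change in bond order.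

Now the place of the saddle point on the path. The blind forecast that the transition state would be central does not hold: the saddle point is early.

Which frontier pair sits closer? The gap from the HOMO of partner A to the LUMO of partner B at B3LYP-D3(BJ)/def2-SVP, 6.8 eV, is larger than the gap from the HOMO of partner B to the LUMO of partner A at B3LYP-D3(BJ)/def2-SVP, 3.3 eV. On charge transfer, partner A has taken up 0.10 e of charge at the transition state, and partner B has given up 0.10 e of charge at the transition state.

That leaves the energies. Energies are given in enthalpy at ωB97M-V/def2-TZVP//B3LYP-D3(BJ)/def2-SVP in the gas phase and a barrier is counted from the separated molecules, unless something else is named. Over the whole step the calculation has a -67.2 kcal/mol reaction energy in enthalpy between the separate, relaxed molecules of the two sides at ωB97M-V/def2-TZVP//B3LYP-D3(BJ)/def2-SVP in the gas phase.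

What does it cost to reach the saddle point? Bending comes first in the bookkeeping: the electronic distortion energy of partner A at B3LYP-D3(BJ)/def2-SVP in the gas phase, 21.4 kcal/mol, is larger than that of partner B, 9.6 kcal/mol. Against that bill stands an electronic interaction energy of -19.1 kcal/mol between the two distorted partners at the transition state at B3LYP-D3(BJ)/def2-SVP in the gas phase.

For the climb itself, the geometry level alone yields an 11.8 kcal/mol barrier in electronic energy above the separated molecules at B3LYP-D3(BJ)/def2-SVP in the gas phase. The number to remember is an 18.7 kcal/mol barrier in enthalpy above the separated molecules at ωB97M-V/def2-TZVP//B3LYP-D3(BJ)/def2-SVP in the gas phase. The blind forecast of 26.0 kcal/mol for the barrier in enthalpy above the separated molecules at ωB97M-V/def2-TZVP//B3LYP-D3(BJ)/def2-SVP in the gas phase came out 7.3 kcal/mol too high.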